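Look at the drawn structures with me. In `CC(=O)[N:9]=[C:8]=O` the nitrogen N9 carries an acetyl group and is joined by a double bond to C8, and C8 holds a double-bonded oxygen. The other reactant is a bare hydrogen molecule, `[H][H]`, with Ha and Hb joined to each other and to nothing else. What must change on the way to `CC(=O)[NH:9][CH:8]=O`? Compare the two sides of the arrow: N9-Ha forms, C8-Hb forms, Ha-Hb breaks, and N9-C8 drops to a single bond. That makes two bonds formed and one broken in the same step. C8 keeps its oxygen, and N9 keeps its acetyl group.

The calculation locates a saddle point for this step, and there the reacting atoms form a ring of four atoms. This saddle point and the minima on both sides were optimised at B3LYP-D3(BJ)/def2-SVP, in the gas phase. Every other level you meet today is a single point on those same geometries. So two questions are open. How high is the barrier? And how far does the number differ from level to level?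

Unless something else is named, an energy here is an electronic energy at B3LYP-D3(BJ)/def2-SVP in the gas phase, and a barrier is counted from the separated molecules. What is the starting figure? It is a barrier in electronic energy above the separated molecules at B3LYP-D3(BJ)/def2-SVP in the gas phase that comes to 57.7 kcal/mol.

Now keep the basis set, and take B3LYP/def2-SVP as the next level. With the structures left as they stand, you get a barrier in electronic energy above the separated molecules at B3LYP/def2-SVP//B3LYP-D3(BJ)/def2-SVP in the gas phase that comes to 59.8 kcal/mol. Set against B3LYP-D3(BJ)/def2-SVP, B3LYP/def2-SVP//B3LYP-D3(BJ)/def2-SVP raises the barrier, counted from the separated molecules, by 2.2 kcal/mol, both in electronic energy in the gas phase.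

Two levels remain, and they share a basis set. What does the first of them give? The same geometries carry a barrier in electronic energy above the separated molecules at M06-2X/def2-TZVP//B3LYP-D3(BJ)/def2-SVP in the gas phase that comes to 62.1 kcal/mol. Set against B3LYP-D3(BJ)/def2-SVP, M06-2X/def2-TZVP//B3LYP-D3(BJ)/def2-SVP raises the barrier, counted from the separated molecules, by 4.4 kcal/mol, both in electronic energy in the gas phase.

And the other one? Here you find a barrier in electronic energy above the separated molecules at ωB97M-V/def2-TZVP//B3LYP-D3(BJ)/def2-SVP in the gas phase that comes to 59.9 kcal/mol. Set against B3LYP-D3(BJ)/def2-SVP, ωB97M-V/def2-TZVP//B3LYP-D3(BJ)/def2-SVP raises the barrier, counted from the separated molecules, by 2.3 kcal/mol, both in electronic energy in the gas phase.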